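`Br[C:7]([CH:3]=[CH2:9])=[CH2:6].COC(=O)[CH:1]=[O:2]>>COC(=O)[C@H:1]1[CH2:9][CH:3]=[C:7](Br)[CH2:6][O:2]1`

`Br[C:7]([CH:3]=[CH2:9])=[CH2:6].C1CC1[CH:1]=[O:2]>>Br[C:7]1=[CH:3][CH2:9][C@@H:1](C2CC2)[O:2][CH2:6]1`

The pair shown is made of two reactions of a single class: from left to right as drawn, a hetero-Diels-Alder reaction of a diene with a heterodienophile each time.

The methoxycarbonyl member and the cyclopropyl member start from the same diene, which carries bromine on C7. On the left-hand side of each stand two separate molecules: that diene and a partner with a C1-O2 double bond. On the right-hand side of each stands one molecule with a ring of six atoms: O2, C1, C9, C3, C7 and C6. The right-hand side has two bonds that the left-hand side lacks: C9-C1 and C6-O2, each a new bond between the two starting molecules. Three double bonds are gone: C1-O2, C9-C3 and C7-C6 each drop to a single bond. C3-C7 rises to a double bond, the one double bond in the new ring. The one group changed is the group on C1: the methoxycarbonyl group in the methoxycarbonyl member, the cyclopropyl group in the cyclopropyl member. On both sides that group sits directly on C1, an atom whose bonds change. On the left-hand side C1 is the carbon of the C1-O2 double bond, and on the right-hand side it is the ring carbon joined to O2 and C9.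

Only the kind of energy changes; level and medium stay B3LYP-D3(BJ)/def2-SVP and the gas phase; a difference of 1.0 kcal/mol or less is too close to call; above that, the lower reaction energy is the more negative or less positive one; for both members the reaction energy is taken between the separate, relaxed molecules of the two sides, right-hand side less left-hand side; reactants and products keep the structures optimised at B3LYP-D3(BJ)/def2-SVP, where their harmonic frequencies are computed as well; a molecule's zero-point-corrected energy takes in, beside the electronic energy, the energy that its harmonic vibrations keep at absolute zero.

Taken in electronic energy, the reaction energy is -33.6 kcal/mol in the methoxycarbonyl member's case and -24.2 kcal/mol in the cyclopropyl member's: a difference of 9.4 kcal/mol, and the methoxycarbonyl member lies lower.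

For the reaction energy in the zero-point-corrected energy the calculation returns -28.2 kcal/mol for the methoxycarbonyl member and -19.1 kcal/mol for the cyclopropyl member; the two differ by 9.1 kcal/mol, with the methoxycarbonyl member the lower.

Run the cyclopropyl member's reaction forwards and the methoxycarbonyl member's backwards, on paper: the energy of that exchange is the cyclopropyl member's reaction energy less the methoxycarbonyl member's.

As the kind of energy changes, the methoxycarbonyl member's reaction energy shifts by +5.4 kcal/mol, the cyclopropyl member's by +5.1 kcal/mol; the difference between the two changes by 0.3 kcal/mol, from +9.4 kcal/mol to +9.1 kcal/mol.

Within the class (479 counted pairs from 470 reactions), 0.2 kcal/mol is the median size of a difference's change, 5.2 kcal/mol that of a reaction energy's shift; in eight pairs out of ten the change is 0.4 kcal/mol or less; of 337 pairs with a lower member in electronic energy, that member is still the lower in the zero-point-corrected energy in 329, the other one in none, and the call is too close in 8; this pair is part of that count.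

If the pair is a new one of this class, the difference in the zero-point-corrected energy can be put equal to the one in electronic energy, a rule that is off by 0.4 kcal/mol or less eight times out of ten; the ranking is kept in 329 of 337 ranked pairs; single reaction energies are shifted at least twice as much, 5.2 kcal/mol against 0.2 kcal/mol in the median; what is measured is the change of the kind of energy, not the error of the harmonic treatment.

For this pair the rule is off by 0.3 kcal/mol, a miss within the 0.4 kcal/mol that covers eight pairs in ten; the methoxycarbonyl member stays the lower member, in electronic energy and in the zero-point-corrected energy.

How often such an estimate holds was counted on some computed cases of the class; for further cases it may hold less often.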